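The forecaster thought first of a four-membered ring coming apart into two pieces. The starting material `O=[C:4]1[NH:8][CH:7](O)[CH2:3]1` holds four ring atoms, C4, N8, C7 and C3; C4 carries the carbonyl oxygen and C7 carries the hydroxyl group. To reach `[H]/[N:8]=[CH:7]/O` and `O=[C:4]=[CH2:3]`, C7-C3 breaks and N8-C4 breaks, while the two remaining ring bonds stay behind, one in each fragment.

The forecaster reasoned that both ring bonds would lengthen within a single transition state, though unevenly. It reasoned that cleavage of the carbon-carbon bond would place positive charge on a carbon bearing both the ring nitrogen and the hydroxyl group. It thought that the other carbon, next to the carbonyl carbon, could take up the matching negative charge. With both ends of the separating charge stabilised, the forecaster expected the carbon-carbon bond to be greatly stretched at the saddle point. The nitrogen-carbon bond was thought to have partial double-bond character, and the forecaster expected it to resist stretching and to be only somewhat elongated. For the barrier, the forecaster argued that the hydroxyl lone pair should help, but that the loss of the amide bond and of a strong carbon-carbon bond would weigh against that help. The forecaster expected the transition state to lie late, closer in look to the separated fragments than to the ring.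

The geometry comes before the energies. The calculation gives a C7-C3 distance of 1.56 Å at the reactant end of the path and an N8-C4 distance of 1.38 Å. At the saddle point, where the reacting atoms form a ring of four, it gives lengths of 2.52 Å for C7-C3 and 1.68 Å for N8-C4 at the transition state. For the electronic side of the description, bond orders are Wiberg bond orders in the IAO basis and charges are IAO charges, at B3LYP-D3(BJ)/def2-SVP. According to the calculation, the bond order of N8-C4 at the transition state, 0.62, is larger than that of C7-C3, 0.25. Expressed as progress, C7-C3 stands at 74% of its change in bond order at the transition state, and N8-C4 stands at 48% of its change in bond order. The two bonds that remain in the fragments appear in the calculation as C3-C4 with a bond order of 1.42 and C7-N8 with a bond order of 1.27. On the two carbons of the breaking carbon-carbon bond the calculation finds a charge of 0.29 e on C7 and a charge of -0.48 e on C3. As to the course of the path, along the path the bonds change in one stage.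

The question of height needs a convention: what follows is electronic energy at ωB97M-V/def2-TZVP on geometries from B3LYP-D3(BJ)/def2-SVP in the gas phase wherever nothing else is named, with each barrier counted from the minimum at the reactant end of the path. With three functionals applied to one geometry, the same saddle point gives a barrier in electronic energy above the minimum at the reactant end of the path in the gas phase of 54.1 kcal/mol at B3LYP-D3(BJ)/def2-SVP, 57.6 kcal/mol at M06-2X/def2-TZVP and 58.2 kcal/mol at ωB97M-V/def2-TZVP. For the step as a whole the calculation gives a reaction energy of 20.3 kcal/mol in electronic energy between the minima at the two ends of the path at ωB97M-V/def2-TZVP//B3LYP-D3(BJ)/def2-SVP in the gas phase.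

The individual guesses can now be taken in turn. For the carbon-carbon bond, the blind forecast of 2.25 Å for C7-C3 at the transition state came out 0.27 Å too short. For the nitrogen-carbon bond, the forecast of 1.66 Å for N8-C4 came out 0.02 Å too short, which counts as a hit. On the position of the saddle point, the blind forecast that the transition state would be late holds: the saddle point is late. On the barrier, the blind forecast of 38.0 kcal/mol for the barrier in electronic energy above the minimum at the reactant end of the path at ωB97M-V/def2-TZVP//B3LYP-D3(BJ)/def2-SVP in the gas phase came out 20.2 kcal/mol too low.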